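`C/[N+:6]([O-:7])=[CH:5]/c1cccc(C(F)(F)F)c1.C[C:8]#[CH:1]`

Look first at what sits on the reacting atoms. C5 carries one hydrogen and an aryl ring with a trifluoromethyl group in the meta position, N6 carries a methyl group and a formal positive charge, and O7 carries a formal negative charge. In the other molecule, C8 bears a methyl group and C1 bears one hydrogen. Here is the step as drawn: `C/[N+:6]([O-:7])=[CH:5]/c1cccc(C(F)(F)F)c1.C[C:8]#[CH:1]>>C[N:6]1[O:7][CH:1]=[C:8](C)[C@H:5]1c1cccc(C(F)(F)F)c1`. As drawn, from left to right, this step is a 1,3-dipolar cycloaddition of a nitrone to an alkyne. What must change? C5-C8 and O7-C1 are the new bonds, C5-N6 drops to a single bond, and C8-C1 drops to a double bond. At the transition state the reacting atoms form a ring of five atoms.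

How high should the climb be? The forecaster reasoned that the alkyne is an unactivated partner. It thought that bending the linear carbons toward the product geometry would be costly. The forecaster argued that conjugation with the aryl ring stabilises the nitrone, so its reactivity would get little help. And the far end of the path? One would expect energy to be released, since two pi bonds should become two sigma bonds and the nitrone should lose its charge separation. The forecaster expected the nitrogen-oxygen bond kept in the ring to temper that gain.

Now you need a convention for the energies. The level is ωB97M-V/def2-TZVP//B3LYP-D3(BJ)/def2-SVP in the gas phase, the energies are given in electronic energy and a barrier is counted from the separated molecules, unless something else is named. The calculation places the saddle point at a barrier of 17.4 kcal/mol in electronic energy above the separated molecules at ωB97M-V/def2-TZVP//B3LYP-D3(BJ)/def2-SVP in the gas phase. The blind forecast of 17.0 kcal/mol for the barrier in electronic energy above the separated molecules at ωB97M-V/def2-TZVP//B3LYP-D3(BJ)/def2-SVP in the gas phase lies 0.4 kcal/mol under the calculated value and counts as a hit.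

But where do you start counting? You can also start from the complex that the two partners form. That zero gives a barrier of 22.6 kcal/mol in electronic energy above the complex of the two partners at ωB97M-V/def2-TZVP//B3LYP-D3(BJ)/def2-SVP in the gas phase.

What happens if you keep the geometries and change only the level? The barrier in electronic energy above the separated molecules in the gas phase, always with the saddle point and the minima on both sides as optimised at B3LYP-D3(BJ)/def2-SVP, comes to 13.1 kcal/mol at B3LYP-D3(BJ)/def2-SVP, 12.1 kcal/mol at B3LYP-D3(BJ)/6-31G(d), 17.3 kcal/mol at M06-2X/6-311+G(d,p), 20.1 kcal/mol at ωB97X-D/def2-TZVP and 17.4 kcal/mol at ωB97M-V/def2-TZVP. Now take the shifts one by one. From B3LYP-D3(BJ)/def2-SVP to M06-2X/6-311+G(d,p)//B3LYP-D3(BJ)/def2-SVP the barrier, counted from the separated molecules, rises by 4.2 kcal/mol; both barriers are in electronic energy in the gas phase. From B3LYP-D3(BJ)/def2-SVP to ωB97X-D/def2-TZVP//B3LYP-D3(BJ)/def2-SVP the barrier, counted from the separated molecules, rises by 7.0 kcal/mol; both barriers are in electronic energy in the gas phase. From B3LYP-D3(BJ)/def2-SVP to B3LYP-D3(BJ)/6-31G(d)//B3LYP-D3(BJ)/def2-SVP the barrier, counted from the separated molecules, moves by 1.0 kcal/mol: the two values count as about the same; both barriers are in electronic energy in the gas phase.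

And what does a continuum solvent do to the count? The barrier, counted from the separated molecules, rises by 2.1 kcal/mol on the way from the gas phase into a conductor-like polarizable continuum model of toluene, at B3LYP-D3(BJ)/def2-SVP, in electronic energy. The barrier, counted from the separated molecules, rises by 2.6 kcal/mol on the way from the gas phase into the SMD (solvation model based on density) continuum model of toluene, at B3LYP-D3(BJ)/def2-SVP, in electronic energy. The barrier, counted from the separated molecules, rises by 3.8 kcal/mol on the way from the gas phase into a conductor-like polarizable continuum model of acetonitrile, at B3LYP-D3(BJ)/def2-SVP, in electronic energy. The barrier, counted from the separated molecules, rises by 3.8 kcal/mol on the way from the gas phase into the SMD (solvation model based on density) continuum model of acetonitrile, at B3LYP-D3(BJ)/def2-SVP, in electronic energy.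

Where does the step lead? The path ends on a reaction energy that comes to -39.7 kcal/mol in electronic energy between the minima at the two ends of the path at ωB97M-V/def2-TZVP//B3LYP-D3(BJ)/def2-SVP in the gas phase. The geometry's own level gives a reaction energy that comes to -35.3 kcal/mol in electronic energy between the minima at the two ends of the path at B3LYP-D3(BJ)/def2-SVP in the gas phase. Full separation gives a reaction energy that comes to -45.1 kcal/mol in electronic energy between the separate, relaxed molecules of the two sides at ωB97M-V/def2-TZVP//B3LYP-D3(BJ)/def2-SVP in the gas phase. The blind forecast of -36.0 kcal/mol for the reaction energy in electronic energy between the separate, relaxed molecules of the two sides at ωB97M-V/def2-TZVP//B3LYP-D3(BJ)/def2-SVP in the gas phase lies 9.1 kcal/mol over the calculated value.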